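`COc1ccccc1[CH2:6][CH2:9][S@@:3](C)=[O:1]>>COc1ccccc1[CH:6]=[CH2:9].C[S:3][OH:1]`

`C[S@:3](=[O:1])[CH2:9][CH2:6]C1CC1>>C[S:3][OH:1].C1CC1[CH:6]=[CH2:9]`

Taken from left to right as drawn, each of the two reactions is a sulfoxide syn elimination.

The 2-methoxyphenyl member and the cyclopropyl member share one reacting chain: C6 carries H6 and is joined to C9, and C9 is joined to S3, a sulfoxide sulfur that bears a methyl group and O1. This single molecule stands on the left-hand side of each reaction. Two molecules stand on the right-hand side. One is an alkene, with C6 and C9 as its double-bonded carbons. The other is a sulfur compound in which S3 bears the methyl group and O1, and O1 carries the former H6. The bond H6-O1 forms, and it is present on the right-hand side alone. The bonds H6-C6 and C9-S3 break, and they are present on the left-hand side alone. C6-C9 rises to a double bond, and S3-O1 drops to a single bond. The one group that is changed stands on C6. In the 2-methoxyphenyl member it is a benzene ring joined to C6 through the ring carbon next to the one bearing the methoxy group. In the cyclopropyl member it is a three-membered carbon ring joined to C6 through one ring atom. On both sides of each reaction the group is bonded directly to C6, an atom whose bonds change.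

Either member's reaction energy is a difference between the separate, relaxed molecules of the two sides: right-hand side less left-hand side; reaction energies are ranked with their signs, the more negative being the lower, and not ranked at 1.0 kcal/mol or less apart; neither the kind of energy nor the level changes: each number is an electronic reaction energy at B3LYP-D3(BJ)/def2-SVP; structures are not part of the comparison: reactants and products are the gas-phase ones in both media.

In the gas phase the reaction energy of the 2-methoxyphenyl member is 12.2 kcal/mol and that of the cyclopropyl member 10.2 kcal/mol: a difference of 2.0 kcal/mol, and the cyclopropyl member lies lower.

In a conductor-like polarizable continuum model of acetonitrile the 2-methoxyphenyl member shows a reaction energy of 13.0 kcal/mol, the cyclopropyl member one of 11.7 kcal/mol: a difference of 1.3 kcal/mol, and the cyclopropyl member lies lower.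

The difference, the cyclopropyl member's reaction energy less the 2-methoxyphenyl member's, is what a formal exchange would cost or give: the cyclopropyl member's reaction forwards together with the 2-methoxyphenyl member's backwards.

The 2-methoxyphenyl member's reaction energy shifts by +0.8 kcal/mol between the gas phase and the conductor-like model of acetonitrile; the cyclopropyl member's shifts by +1.5 kcal/mol; the difference reads -2.0 kcal/mol in the gas phase and -1.3 kcal/mol in the conductor-like model of acetonitrile and so changes by 0.7 kcal/mol.

For 80 counted pairs from 76 reactions of the class, one reaction energy shifts by 0.8 kcal/mol and a pair's difference by 0.9 kcal/mol (median sizes); in eight pairs out of ten the difference changes by 1.9 kcal/mol at most; ranking is possible in the gas phase for 46 pairs: in the conductor-like model of acetonitrile the ranking comes out the same in 37, opposite in none, too close to call in 9; this pair was itself counted for the class.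

On a further pair from this class, the difference in the gas phase is kept as the estimate in the conductor-like model of acetonitrile, with 1.9 kcal/mol either way covering eight cases out of ten; of the 46 ranked pairs the ranking survives in 37; in this class one reaction energy alone shifts no more than a difference changes: 0.8 kcal/mol against 0.9 kcal/mol in the median; the counts compare one setting with the other and give no verdict on the continuum model.

In this pair the difference changes by 0.7 kcal/mol, within the rule's 1.9 kcal/mol; the cyclopropyl member stays the lower member, in the gas phase and in the conductor-like model of acetonitrile.

How often such an estimate holds was counted on some computed cases of the class; for further cases it may hold less often.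

Oxidised sulfur needs a larger basis than def2-SVP. B3LYP-D3(BJ)/def2-SVP puts the gas-phase reaction energies too low: on the same geometries ωB97M-V/def2-TZVP gives +20.0 kcal/mol for the 2-methoxyphenyl member and +18.1 kcal/mol for the cyclopropyl member.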